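In `[CH2:9]=[N+:5]([O-:2])CC`, N5 bears an ethyl group and a formal positive charge, and it is bonded to the methylene end C9 and to O2, which bears a formal negative charge. In `COC(=O)[C:1]#[N:6]`, the cyano carbon C1 bears a methyl ester group, and N6 is the nitrogen at the other end of the cyano group. The step is drawn as `CC[N+:5](=[CH2:9])[O-:2].COC(=O)[C:1]#[N:6]>>CC[N:5]1[CH2:9][N:6]=[C:1](C(=O)OC)[O:2]1`. As drawn, from left to right, this step is a 1,3-dipolar cycloaddition of a nitrone to a cyano group. The nitrone contributes the three atoms C9, N5 and O2; the cyano group contributes the two atoms C1 and N6. Two bonds form: C9-N6 joins the methylene carbon to the cyano nitrogen, and O2-C1 joins the oxygen to the carbon that bears the ester group. C9-N5 drops to a single bond. N6-C1, drawn as a triple bond in the reactant, is drawn as a double bond in the product. At the saddle point the reacting atoms form a ring of five atoms. The product `CC[N:5]1[CH2:9][N:6]=[C:1](C(=O)OC)[O:2]1` is a neutral ring with the atoms in the drawn order N5, C9, N6, C1, O2, and neither N5 nor O2 bears a formal charge in it. Every barrier here is an electronic energy at B3LYP-D3(BJ)/def2-SVP; every barrier is taken from the separated molecules; a solvent model enters by single points alone, on the geometries optimised in the gas phase. For this step a barrier of 5.0 kcal/mol in the gas phase stands beside one of 7.8 kcal/mol in a conductor-like polarizable continuum model of acetonitrile, a shift of +2.8 kcal/mol with the change of medium. With 56 steps of this class counted, this change of medium moves the barrier by +4.1 kcal/mol in the median; +1.6 kcal/mol to +6.2 kcal/mol covers eight of ten steps; this step belongs to those counted and lies within that span. If a further step of this class is in question, the barrier in the conductor-like model of acetonitrile is estimated as the one in the gas phase plus 4.1 kcal/mol; the margin on that is 2.5 kcal/mol, the farthest that the span runs from its median; that margin is on the change of medium alone; at 2.5 kcal/mol the margin is over half of the median's 4.1 kcal/mol: the rule says which way the barrier shifts rather than how far. This step's barrier by the rule is 5.0 kcal/mol plus 4.1 kcal/mol, which is 9.1 kcal/mol; in the conductor-like model of acetonitrile the calculation finds 7.8 kcal/mol; the gap, 1.3 kcal/mol, lies inside the margin; with nothing added the gap would be 2.8 kcal/mol.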